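Which bonds have to be made and broken in `C[C:2](C)=[C:3]=O.CC(=O)N(C)[C:1]#[C:7]C(F)(F)F>>CC(=O)N(C)[C:1]1=[C:7](C(F)(F)F)[C:2](C)(C)[C:3]1=O`?

C2-C7 and C3-C1 have to be made, and neither molecule has a bond that has to be broken outright. The step drawn here, read from left to right, is a [2+2] cycloaddition of a ketene with an alkyne to a cyclobutenone.

The ketene, `C[C:2](C)=[C:3]=O`, is a chain of three atoms, C2, C3 and the oxygen, joined by two double bonds. C2 carries two methyl groups, and C3 carries nothing beyond C2 and the oxygen. The alkyne, `CC(=O)N(C)[C:1]#[C:7]C(F)(F)F`, has C1 and C7 joined by a triple bond. C1 carries a nitrogen, and that nitrogen bears a methyl group and an acetyl group. C7 carries a trifluoromethyl group.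

The drawing pairs the ends of the two molecules in one particular way: the methyl-bearing C2 is joined to the trifluoromethyl-bearing C7, and the oxygen-bearing C3 is joined to the nitrogen-bearing C1. C2-C3, a double bond in the ketene, drops to a single bond. C1-C7, a triple bond in the alkyne, stands as a double bond in the product. That product, `CC(=O)N(C)[C:1]1=[C:7](C(F)(F)F)[C:2](C)(C)[C:3]1=O`, has a four-membered ring of C1, C7, C2 and C3, and C3 is now a ketone carbon lying between C2 and C1.

All barriers rest on electronic energies from B3LYP-D3(BJ)/def2-SVP; no structure was relaxed in a solvent model: each such model acts on the gas-phase geometries as they are; every barrier is taken from the separated molecules. From the gas phase to a conductor-like polarizable continuum model of toluene this step's barrier goes from 20.0 kcal/mol to 19.8 kcal/mol, and the shift is -0.2 kcal/mol. Across the 102 steps counted in this class, the shift of the barrier has -0.9 kcal/mol as its median and -1.5 kcal/mol to -0.2 kcal/mol as the span of eight in ten; this step is one of the counted; it lies at the upper edge of that span. Where a further step of this class comes in, to get the barrier in the conductor-like model of toluene, take 0.9 kcal/mol off the one in the gas phase, the margin being 0.7 kcal/mol (so far does the span reach from its median); such a margin leaves the continuum model's own error aside; the margin of this class is larger than half of its median shift (0.7 kcal/mol against 0.9 kcal/mol): in eight of ten counted steps the barrier shifts the same way, by -1.5 kcal/mol at one end and -0.2 kcal/mol at the other, so the class gives the direction and not the size. This step's barrier by the rule is 20.0 kcal/mol less 0.9 kcal/mol, which is 19.1 kcal/mol, and the calculation in the conductor-like model of toluene has 19.8 kcal/mol; the gap, 0.7 kcal/mol, lies inside the margin; without the 0.9 kcal/mol of the rule the gap is 0.2 kcal/mol, the smaller of the two: here the 0.9 kcal/mol takes the estimate further off.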